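I read a drawing the way I read any substrate, by looking at what sits around the atoms that react. On the left of this step stand two molecules. The alkyne `COC(C)(C)[C:4]#[CH:3]` ends in C3, the terminal carbon with its one hydrogen, and its C4 is joined to a tertiary carbon that carries a methoxy group and two methyl groups. The methoxy oxygen stands two bonds from C4 and three from C3. The partner `C[BH:2]C` is dimethylborane: B2 bears two methyl groups and H2. On the right stands one molecule, the alkenylborane `COC(C)(C)/[CH:4]=[CH:3]/[B:2](C)C`. As drawn, from left to right, this step is a hydroboration of an alkyne by a free monomeric borane, boron and hydrogen adding to one side over four centres. Two bonds are new on the product side: C3-B2, which ties boron to the terminal carbon, and C4-H2, which puts the hydrogen from boron on the carbon that holds the tertiary group. One bond is gone, B2-H2. C3-C4 is a triple bond in the alkyne and a double bond in the product. The product as drawn has B2 and the tertiary carbon trans across C3-C4, with B2 and H2 on the same side of that bond. Energies, geometries and harmonic frequencies alike come from B3LYP-D3(BJ)/def2-SVP, gas phase; each reaction energy is the difference between the separate, relaxed molecules of the two sides: what the product side has, less what the reactant side has; in this class two molecules become one. This step's reaction energy: -55.2 kcal/mol in electronic energy, -50.6 kcal/mol with zero-point energy; the correction is +4.6 kcal/mol. Zero-point energy is what vibrations hold even at absolute zero; one molecule made from two has more vibrations than the two had together. Class aside, over 22,029 computed steps in which two molecules become one, none larger than 28 non-hydrogen atoms, the median of the corrections is +4.5 kcal/mol and four in five fall between +3.4 kcal/mol and +5.6 kcal/mol; for a similar step of a class not counted here: add 4.5 kcal/mol to its electronic reaction energy; margin 1.1 kcal/mol. That margin comes from the classes counted, most of them cycloadditions, and holds less often outside them. Narrowed to this class (104 counted steps) the median correction is +4.4 kcal/mol and four in five fall between +3.8 kcal/mol and +4.6 kcal/mol; this step lies at the upper end of that range. For a further step of the class: add 4.4 kcal/mol to its electronic reaction energy to obtain the one with zero-point energy; margin 0.6 kcal/mol, as far as that range reaches from the median; it is the correction's spread that the margin measures: how accurate the reaction energy is at this level is another matter. Here the rule by the count of molecules yields -50.7 kcal/mol and the calculation -50.6 kcal/mol: a gap of 0.1 kcal/mol, inside that rule's margin of 1.1 kcal/mol. The class's rule on this step: -55.2 kcal/mol plus 4.4 kcal/mol gives -50.8 kcal/mol, 0.2 kcal/mol from the computed -50.6 kcal/mol, inside the class's margin of 0.6 kcal/mol; the nearer estimate is the coarser one.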